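As drawn, both reactions bring the same aldehyde, `[O:1]=[CH:3]CC(F)F`, to a halogenated ketene, and they differ in one atom. The ketene is `O=[C:4]=[CH:7]Cl` in the chloro member and `O=[C:4]=[CH:7]Br` in the bromo member. The halogen stands on C7, the terminal ketene carbon, and C7-C3 forms there to the aldehyde carbon. C4-O1, the other new bond, forms at the central ketene carbon, next to C7. The difluoroethyl chain on C3 is common to both members. The product is a four-membered ring of three carbons and one oxygen.

The forecaster reasoned that any difference would come from how the two halogens would handle negative charge at C7 and tune C4 toward O1. The forecaster argued that chlorine would pull harder inductively and would make C4 slightly more electrophilic. It reasoned that bromine would spread negative charge at C7 better through its polarizability. The forecaster judged the two effects to be of comparable size and expected the barriers to be about the same, with the bromo member marginally lower.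

Barriers are counted from the separated molecules; unless something else is named they are given in electronic energy, in the gas phase, at ωB97M-V/def2-TZVP//B3LYP-D3(BJ)/def2-SVP. The blind forecast that the two barriers would come out about the same does not hold: the barrier in electronic energy above the separated molecules at ωB97M-V/def2-TZVP//B3LYP-D3(BJ)/def2-SVP in the gas phase for the bromo member, 20.3 kcal/mol, is higher than that for the chloro member, 16.8 kcal/mol. On the size of the separation, the blind forecast of 0.5 kcal/mol for the gap between the two barriers in electronic energy above the separated molecules at ωB97M-V/def2-TZVP//B3LYP-D3(BJ)/def2-SVP in the gas phase came out 3.0 kcal/mol too small. The barrier in electronic energy above the separated molecules at ωB97M-V/def2-TZVP//B3LYP-D3(BJ)/def2-SVP in the gas phase of the chloro member lies 3.5 kcal/mol below that of the bromo member.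

What do the two transition states look like? Bond orders are Wiberg bond orders in the IAO basis and charges are IAO charges, at B3LYP-D3(BJ)/def2-SVP. The transition state is early in both members. The change was made on C7. The bond to ask about next is C7-C3, the new bond at that atom. C7-C3 at the transition state of the chloro member, 2.34 Å, is shorter than that bond at the transition state of the bromo member, 2.38 Å. At the other new bond, C4-O1 at the transition state of the chloro member, 1.78 Å, is longer than that bond at the transition state of the bromo member, 1.72 Å. On C7 itself, the charge on C7 at the transition state of the chloro member, -0.34 e, is more positive than that at the transition state of the bromo member, -0.39 e. On the oxygen that meets C4, the charge on O1 at the transition state of the bromo member, -0.34 e, is more positive than that at the transition state of the chloro member, -0.38 e. For the two remaining ring atoms, the two members are about the same in the charge on C4 and the charge on C3, all at the transition state.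

Where the step ends is the last structural question. The reaction energy in electronic energy between the separate, relaxed molecules of the two sides at ωB97M-V/def2-TZVP//B3LYP-D3(BJ)/def2-SVP in the gas phase for the bromo member, -37.1 kcal/mol, is higher than that for the chloro member, -38.4 kcal/mol. On the barriers once more, the barrier in electronic energy above the separated molecules at B3LYP-D3(BJ)/def2-SVP in the gas phase for the chloro member, 11.3 kcal/mol, is lower than that for the bromo member, 14.7 kcal/mol.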